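Bonds to sort out, by label, in `C=[CH:8][NH:7][C:6](=O)[NH:2]O>>C=[CH:8][NH:2]O.O=[C:6]=[NH:7]`: N2-C8, N7-C8, N2-C6 and N7-C6. A carbon-nitrogen bond forms, two carbon-nitrogen bonds break and a carbon-nitrogen single bond becomes a double bond: this pattern the step shares with the other members of its class, steps that start from one molecule, all from a public data set, all recomputed alike. Membership goes by the changing bonds and by which of them share an atom, not by what else the molecule bears; the largest member has 10 non-hydrogen atoms.

The starting molecule is an open-chain urea. C6 is its carbonyl carbon, singly bonded to two nitrogens, N2 and N7. N2 carries one hydrogen and a hydroxyl group. N7 carries one hydrogen and an ethenyl group, attached through C8, the inner alkene carbon, which bears one hydrogen and a double bond to a terminal methylene. Now the changes, one by one. N2-C8 is the new bond, joining the hydroxyl-bearing nitrogen to the ethenyl carbon. N7-C8 breaks, taking the ethenyl group off the nitrogen that held it. N2-C6 breaks as well, and the urea comes apart into two molecules. N7-C6 rises to a double bond. At the saddle point the reacting atoms N2, C6, N7 and C8 form a ring of four atoms. One product is `C=[CH:8][NH:2]O`, where N2 now bears the ethenyl group beside its hydrogen and hydroxyl group. The other is isocyanic acid, `[NH:7]=[C:6]=O`, where C6 has double bonds to both N7 and its oxygen.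

Barriers from the minimum at the reactant end of the path, in electronic energy, in the gas phase, on geometries optimised at B3LYP-D3(BJ)/def2-SVP. At B3LYP/def2-SVP this step's barrier is 71.0 kcal/mol, at B3LYP-D3(BJ)/def2-SVP 70.3 kcal/mol: a move by -0.7 kcal/mol. Its class, 162 steps computed alike, has a median of -0.7 kcal/mol for that change, with eight of ten from -1.6 kcal/mol to +0.2 kcal/mol: this step lies inside that span. Here the allowance outweighs the class's median move, -0.7 kcal/mol; for a next step computed alike expect the barrier at B3LYP-D3(BJ)/def2-SVP within 0.9 kcal/mol of its barrier at B3LYP/def2-SVP plus the class's median: of the steps counted, eight of ten or more bear that out. Left as it stands, this step's 71.0 kcal/mol at B3LYP/def2-SVP lies 0.7 kcal/mol from its barrier at B3LYP-D3(BJ)/def2-SVP; adding the median gives 70.3 kcal/mol and leaves 0.0 kcal/mol: within the allowance. The 162 steps counted include this step.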